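The bonds to be made and broken in `C/[C:9]([CH3:5])=[C:6](\c1ccc(C#N)cc1)[CH:4]=[O:1]>>C[C:9](=[CH2:5])/[C:6](c1ccc(C#N)cc1)=[CH:4]\[OH:1]` are these: H5-O1 forms, and H5-C5 breaks. As drawn, from left to right, this step is a [1,5] sigmatropic shift of hydrogen from a methyl group, cis to the carbonyl group, to the oxygen of an enone or enal, giving a dienol. The reactant is an enal in which five heavy atoms form the chain C5, C9, C6, C4, O1: C5 is a methyl carbon bearing H5, C9 and C6 are the two alkene carbons, C4 is the aldehyde carbon and O1 is its oxygen. The product is a dienol on the same chain: O1 and H5 make up a hydroxyl group on C4, and C5 is a methylene end with two hydrogens. C5-C9 rises to a double bond and C6-C4 rises to a double bond. C9-C6 drops to a single bond and C4-O1 drops to a single bond. At C9 sits a second methyl group, and at C6 a phenyl ring whose para position bears the cyano group. The reactant as drawn has that methyl group cis to the phenyl ring across C9-C6, and the product as drawn has O1 cis to C9 across C6-C4. Neither side carries a formal charge. The two reaction energies told here are taken between the reactant and the product, each at its lowest located minimum, as the product side's energy less the reactant side's; everything here is at B3LYP-D3(BJ)/def2-SVP in the gas phase, the geometries and harmonic frequencies too; in this class one molecule becomes another; each species counts as an ideal gas at 1 atm, 298.15 K. This step has an electronic reaction energy of 7.2 kcal/mol; in free energy it stands at 8.5 kcal/mol: a correction of +1.3 kcal/mol. +0.6 kcal/mol is the entropy term by itself: with the count of molecules unchanged, translation carries over and rotation nearly so; beside the entropy term stands +0.7 kcal/mol of zero-point energy and thermal enthalpy. Leaving the class aside and counting all 14,077 computed steps in which one molecule becomes another, none larger than 26 non-hydrogen atoms, 0.0 kcal/mol is the median correction, and from -1.7 kcal/mol to +2.8 kcal/mol lie four in five; for a step whose class is not counted, that gives: the electronic reaction energy as it stands, margin 2.8 kcal/mol. In this class by itself 153 steps are counted: a median correction of +1.3 kcal/mol, with four in five from +0.9 kcal/mol to +1.9 kcal/mol; the step told here stands inside that range. Knowing the class sharpens the estimate: add 1.3 kcal/mol to the electronic reaction energy of a further step to reach the one in free energy, margin 0.6 kcal/mol, as far as that range reaches from the median; both margins are on the correction between the two kinds of energy, neither on the level's own error. This step by the coarser rule: 7.2 kcal/mol unchanged, against 8.5 kcal/mol from the calculation, a gap of 1.3 kcal/mol, inside that rule's margin of 2.8 kcal/mol. The class's rule on this step: 7.2 kcal/mol plus 1.3 kcal/mol gives 8.5 kcal/mol, which is the computed value to the tenth; the nearer estimate is the class's.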